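`C/[CH:7]=[CH:8]/[CH:9]=[CH:1]/C#N.N#C[CH:3]=[CH2:6]`

Two new single bonds have to be made, C7-C3 and C1-C6, and no bond is cleaved outright. The four-carbon chain C7, C8, C9, C1 belongs to `C/[CH:7]=[CH:8]/[CH:9]=[CH:1]/C#N`, which carries a methyl group on C7 and a cyano group on C1. The two-carbon unit C3, C6 belongs to `N#C[CH:3]=[CH2:6]`, where C3 bears the cyano group and C6 is the methylene end. In the drawn structures C7-C8 drops to a single bond, C9-C1 drops to a single bond and C3-C6 drops to a single bond. The inner bond C8-C9 rises to a double bond. The outcome is `C[C@H:7]1[CH:8]=[CH:9][C@@H:1](C#N)[CH2:6][C@@H:3]1C#N`, a cyclohexene whose methyl-bearing C7 is joined to the cyano-bearing C3, while C1 is joined to C6. At the saddle point the reacting atoms form a ring of six atoms, and the approach is exo.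

The saddle point and the minima on both sides were optimised at B3LYP-D3(BJ)/def2-SVP in the gas phase; every other level enters as a single point on those structures. How high is the barrier of this step, and how does the number depend on the level at which the energy is evaluated? What does each change of level do to the energy of reaction? For the energies one convention is needed: the level is B3LYP-D3(BJ)/def2-SVP in the gas phase and the energies are given in electronic energy, unless something else is named; a barrier is counted from the separated molecules.

The shifts come before the barriers themselves. For the level named by the same hybrid with a Pople basis, in electronic energy in the gas phase, the change from B3LYP-D3(BJ)/def2-SVP to B3LYP/6-31G(d)//B3LYP-D3(BJ)/def2-SVP raises the barrier, counted from the separated molecules, by 9.6 kcal/mol (this shift includes the effect of dropping the dispersion correction). For the range-separated level, in electronic energy in the gas phase, the change from B3LYP-D3(BJ)/def2-SVP to ωB97X-D/6-311+G(d,p)//B3LYP-D3(BJ)/def2-SVP raises the barrier, counted from the separated molecules, by 5.1 kcal/mol.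

Now the barriers, in the same order of levels. The geometry's own level yields a barrier in electronic energy above the separated molecules at B3LYP-D3(BJ)/def2-SVP in the gas phase that comes to 13.9 kcal/mol. The next entry is a barrier in electronic energy above the separated molecules at B3LYP/6-31G(d)//B3LYP-D3(BJ)/def2-SVP in the gas phase that comes to 23.5 kcal/mol. The third entry is a barrier in electronic energy above the separated molecules at ωB97X-D/6-311+G(d,p)//B3LYP-D3(BJ)/def2-SVP in the gas phase that comes to 19.0 kcal/mol.

The energy of reaction is treated in the same way. Ring closure to the cyclohexene comes with a -38.0 kcal/mol reaction energy in electronic energy between the separate, relaxed molecules of the two sides at B3LYP-D3(BJ)/def2-SVP in the gas phase. The second evaluation has a -28.6 kcal/mol reaction energy in electronic energy between the separate, relaxed molecules of the two sides at B3LYP/6-31G(d)//B3LYP-D3(BJ)/def2-SVP in the gas phase. The third evaluation has a -42.9 kcal/mol reaction energy in electronic energy between the separate, relaxed molecules of the two sides at ωB97X-D/6-311+G(d,p)//B3LYP-D3(BJ)/def2-SVP in the gas phase.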